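First look at the drawing: `[CH:2]#[N+:7][O-:6].CC(C)(C)[C:8]#[CH:9]>>CC(C)(C)[c:8]1[o:6][n:7][cH:2][cH:9]1`. The forecaster's first thought was that closing this ring would release a very large amount of energy. The step drawn here, read from left to right, is a 1,3-dipolar cycloaddition of a nitrile oxide to an alkyne. Partner A is `[CH:2]#[N+:7][O-:6]`, which bears C2, O6 and N7, and partner B is `[CH:9]#[C:8]C(C)(C)C`, which bears C8 and C9. Partner A has C2 and O6 at its two ends, with N7 between them. Partner B has its triple bond between C8 and C9, and the tert-butyl group stands on C8. Two bonds form, C2-C9 and O6-C8, and the drawn product is a five-membered ring of C2, N7, O6, C8 and C9. The tert-butyl group ends up on the ring carbon next to oxygen, and C9 keeps its hydrogen.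

With so much energy to gain, the transition state should lie early and both new bonds should still be long. The forecaster reasoned that the carbon-carbon bond would be the stronger interaction. It reasoned that the tert-butyl group on C8 would keep the oxygen end further off. The forecaster judged that unsubstituted partner A should be very reactive. It reasoned that the tert-butyl group of partner B should add a little to the climb from the complex.

Now to the calculation, and to the geometry of the two new bonds. The computed saddle point has C2-C9 at 2.18 Å at the transition state, and the ring at the end of the path has C2-C9 at 1.43 Å at the product end of the path. The blind forecast of 2.20 Å for C2-C9 at the transition state came out 0.02 Å too long, which counts as a hit. At the oxygen end the same saddle point shows O6-C8 at 2.57 Å, with O6-C8 at 1.35 Å at the product end of the path to come. The blind forecast of 2.42 Å for O6-C8 at the transition state came out 0.15 Å too short, which counts as a hit.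

Length is one measure of a forming bond, and the electrons shared between its atoms are another. The charges are IAO charges and the bond orders are of Wiberg's kind, in the IAO basis, at B3LYP-D3(BJ)/def2-SVP. The two new bonds carry a C2-C9 bond order of 0.28 at the transition state and an O6-C8 bond order of 0.16. The bonds already present in the partners carry an N7-O6 bond order of 1.43, a C2-N7 bond order of 2.17 and a C9-C8 bond order of 2.61. How far has each new bond come? C2-C9 stands at 22% of its change in bond order, and O6-C8 stands at 14% of its change in bond order. On average the two forming bonds stand at 18% of their change in bond order, and the optimised structure has a synchronicity of 0.76 at the transition state. Along the path C2-C9 changes before O6-C8. The path has a single stage. The blind forecast that the transition state would be early holds: this is an early transition state.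

A chemist asks next how much charge has passed between the partners by this point. Partner B has given up 0.04 e of charge at the transition state, and partner A has taken up 0.04 e of charge at the transition state. Atom by atom, the four ring positions that meet tell the same kind of thing. C2 shows a charge of -0.18 e on C2 at the reactant end of the path and then a charge of -0.14 e on C2 at the transition state. O6 shows a charge of -0.35 e on O6 at the reactant end of the path and then a charge of -0.33 e on O6 at the transition state. C9 shows a charge of -0.27 e on C9 at the reactant end of the path and then a charge of -0.26 e on C9 at the transition state. C8 shows a charge of -0.02 e on C8 at the reactant end of the path and then a charge of 0.01 e on C8 at the transition state.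

The frontier orbitals of the partners come next. Partner A has the HOMO of partner A at -7.5 eV at B3LYP-D3(BJ)/def2-SVP and the LUMO of partner A at 0.3 eV at B3LYP-D3(BJ)/def2-SVP. Partner B has the HOMO of partner B at -7.3 eV at B3LYP-D3(BJ)/def2-SVP and the LUMO of partner B at 1.3 eV at B3LYP-D3(BJ)/def2-SVP. The gap from the HOMO of partner A to the LUMO of partner B at B3LYP-D3(BJ)/def2-SVP, 8.8 eV, is larger than the gap from the HOMO of partner B to the LUMO of partner A at B3LYP-D3(BJ)/def2-SVP, 7.6 eV.

That leaves the energy of the whole event. Here the level is ωB97M-V/def2-TZVP//B3LYP-D3(BJ)/def2-SVP in the gas phase, energies are told in enthalpy and a barrier is measured from the complex of the two partners, save where something else is named. Bending the two molecules into shape comes at a price. The electronic distortion energy of partner B at B3LYP-D3(BJ)/def2-SVP in the gas phase, 6.0 kcal/mol, is smaller than that of partner A, 15.4 kcal/mol. Against that price stands an electronic interaction energy of -11.3 kcal/mol between the two distorted partners at the transition state at B3LYP-D3(BJ)/def2-SVP in the gas phase. The 15.4 kcal/mol of electronic energy to distort partner A, the 6.0 kcal/mol of electronic energy to distort partner B and the electronic interaction energy of -11.3 kcal/mol between them add up to the barrier of 10.1 kcal/mol in electronic energy above the separated molecules at B3LYP-D3(BJ)/def2-SVP in the gas phase. The far end of the path lies at a -80.7 kcal/mol reaction energy in enthalpy between the minima at the two ends of the path at ωB97M-V/def2-TZVP//B3LYP-D3(BJ)/def2-SVP in the gas phase. For the climb itself the calculation arrives at a barrier of 17.2 kcal/mol in enthalpy above the complex of the two partners at ωB97M-V/def2-TZVP//B3LYP-D3(BJ)/def2-SVP in the gas phase. The blind forecast of 12.5 kcal/mol for the barrier in enthalpy above the complex of the two partners at ωB97M-V/def2-TZVP//B3LYP-D3(BJ)/def2-SVP in the gas phase came out 4.7 kcal/mol too low.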